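What could the forecaster see? The drawn structures, the list of bonds that change, the method and the medium. What it lacked was every number of the calculation. I start from the same place.

The reactant is `N#C[C@H:7]1[CH2:5][CH2:1][O:4]1`. It is a ring of four atoms: O4, C1, C5 and C7. The cyano group sits on C7. The products are `[CH2:1]=[CH2:5]` and `N#C[CH:7]=[O:4]`. I read off the changes. C7-C5 breaks. C1-O4 breaks. C5-C1 rises to a double bond. C7-O4 rises to a double bond. The ring falls into two pieces.

Now the forecast, step by step. The forecaster reasoned that a thermal opening of this kind is disfavoured by symmetry, so the barrier should be high. It thought that relief of the ring and the new carbonyl bond would take something off the barrier, and that the cyano group would take off a little further. For the lengths, the forecaster argued from the cyano group on C7. It reasoned that breaking C7-C5 would put unpaired density on C7, where the cyano group could stabilise it. That bond was expected to be the more stretched of the two. The forecaster thought that C1-O4 would be only moderately lengthened, because oxygen would lack such help. On the position, the forecaster judged that the two stretched bonds would argue for a point past the middle, and that their unequal progress would argue against a late one. Its guess was a central transition state.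

On to the calculation, geometry before energy. I take C7-C5 as my starting bond. The optimised reactant has a C7-C5 distance of 1.55 Å at the reactant end of the path. The saddle point shows a C7-C5 distance of 1.91 Å at the transition state. The forecast of 2.25 Å for C7-C5 was 0.34 Å too long.

Next bond. The ring begins with a C1-O4 distance of 1.44 Å at the reactant end of the path. Where the energy peaks I find a C1-O4 distance of 2.13 Å at the transition state. For this length, the forecast of 2.00 Å for C1-O4 was 0.13 Å too short, which counts as a hit. But the guess that C7-C5 would be the more stretched of the two does not hold: C1-O4 is stretched further.

Lengths alone are one view, and bond orders are another. A convention is needed here: charges are IAO charges and bond orders are Wiberg bond orders in the IAO basis, at B3LYP-D3(BJ)/def2-SVP. In these terms, C7-C5 stands at 49% of its change in bond order at the transition state, and C1-O4 stands at 62% of its change in bond order. The two forming double bonds show a C5-C1 bond order of 1.30 and a C7-O4 bond order of 1.33. Averaged, the two breaking bonds have made 55% of their change in bond order on average. As to the course of the path, along the path the bonds change in one stage. Where does the saddle point lie? The blind forecast that the transition state would be central holds: this is a central transition state.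

Only the energy is left. The convention comes before it: energies are given in electronic energy at M06-2X/def2-TZVP//B3LYP-D3(BJ)/def2-SVP in the gas phase, unless something else is named, and a barrier is counted from the minimum at the reactant end of the path. The products side gives a reaction energy of 13.3 kcal/mol in electronic energy between the minima at the two ends of the path at M06-2X/def2-TZVP//B3LYP-D3(BJ)/def2-SVP in the gas phase. The climb itself is a barrier in electronic energy above the minimum at the reactant end of the path at M06-2X/def2-TZVP//B3LYP-D3(BJ)/def2-SVP in the gas phase that comes to 70.8 kcal/mol. The blind forecast of 59.0 kcal/mol for the barrier in electronic energy above the minimum at the reactant end of the path at M06-2X/def2-TZVP//B3LYP-D3(BJ)/def2-SVP in the gas phase was 11.8 kcal/mol too low.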